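`C[c:1]1[n:9][n:4](-c2cccc(C3OCCO3)c2)[c:7](=O)[o:6]1`

Find C1-O6 and N4-C7 in the reaction as drawn, the two bonds that have to break: `C[c:1]1[n:9][n:4](-c2cccc(C3OCCO3)c2)[c:7](=O)[o:6]1>>C[C:1]#[N+:9][N-:4]c1cccc(C2OCCO2)c1.O=[C:7]=[O:6]`. The step drawn here, read from left to right, is a loss of carbon dioxide from a 1,3,4-oxadiazol-2(3H)-one to a nitrile imine. What are you looking at on the left? A five-membered ring of C1, N9, N4, C7 and O6. Walk round it with me. C1 carries the methyl group and is bonded to N9 and O6. N9 bears no substituent; its two neighbours are C1 and N4. N4 carries the aryl group and is bonded to C7. C7 carries the exocyclic carbonyl oxygen, which has no label, and closes the ring through O6. What is the aryl group? A benzene ring, joined to N4 through one carbon, with a dioxolane ring in the meta position, attached through the carbon that carries both dioxolane oxygens. No bond of the benzene ring or of the dioxolane changes in this step. What has to be made? No bond forms between atoms that were unbonded. Breaking C1-O6 and N4-C7 cuts the ring at two places and gives two fragments: C7 leaves with O6 and the carbonyl oxygen, while C1 stays with N9 and N4. What is new on the right? C1-N9 is drawn as a triple bond, with C1 bearing the methyl group and N9 a formal positive charge; N4, bonded to N9 and the aryl group, bears a formal negative charge. C7-O6 rises to a double bond, and C7 is now the carbon of carbon dioxide, double-bonded to both oxygens. Counted from the reactant at its lowest located minimum: electronic energies, gas phase, geometries from B3LYP-D3(BJ)/def2-SVP throughout. Between M06-2X/def2-TZVP and ωB97M-V/def2-TZVP this step's barrier moves by +0.5 kcal/mol: from 58.5 kcal/mol to 59.0 kcal/mol. Its class, 35 steps computed alike, has a median of +0.7 kcal/mol for that change, with eight of ten from +0.5 kcal/mol to +1.4 kcal/mol: this step lies at the lower edge of that span. Add the class's median to a barrier at M06-2X/def2-TZVP: in eight of ten or more of these steps the sum lay within 0.7 kcal/mol of the barrier at ωB97M-V/def2-TZVP; on a next step of the class allow for as much. On this step itself 58.5 kcal/mol with the median added gives 59.2 kcal/mol, 0.2 kcal/mol from the 59.0 kcal/mol at ωB97M-V/def2-TZVP: within that allowance.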